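`C[C:6](C)=[S+:5][O-:3].C[C:2]#[CH:8]>>C[C:6]1(C)[S:5][O:3][C:2](C)=[CH:8]1`

`C[C:6](C)=[S+:5][O-:3].O=[N+]([O-])c1cccc([C:2]#[CH:8])c1>>C[C:6]1(C)[S:5][O:3][C:2](c2cccc([N+](=O)[O-])c2)=[CH:8]1`

The two reactions drawn here belong to one class: read from left to right, each is a 1,3-dipolar cycloaddition of a sulfine (a thiocarbonyl oxide) to an alkyne.

The single change between the two structures lies in the group on C2: the methyl member carries a methyl group there, and the 3-nitrophenyl member carries a 3-nitrophenyl group, a benzene ring joined to C2 through one ring carbon, with a nitro group meta to that point of attachment. The sulfine is the same molecule in both members. Its sulfur, S5, is doubly bonded to C6 and singly bonded to O3; S5 bears a formal positive charge, O3 a formal negative one, and C6 carries two methyl groups. The partner in each member is a terminal alkyne: C8 bears one hydrogen, and C2 bears the varied group.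

Two bonds form in each reaction, C6-C8 and O3-C2. None of the drawn bonds breaks outright. C6-S5 drops to a single bond, and C8-C2 goes from a triple to a double bond. The varied group stands directly on C2, an atom of the new O3-C2 bond; the nitro group of the 3-nitrophenyl member stands on the ring, neither on a reacting atom nor next to one. Each product is a neutral five-membered ring running C6, S5, O3, C2, C8 and back to C6, with the two methyl groups still on C6 and the varied group still on C2.

Both media are asked on one set of geometries, optimised in the gas phase; for either member a barrier is the height above the separated molecules; all barriers here are electronic energies from one level, B3LYP-D3(BJ)/def2-SVP; a gap is called only where it is larger than 1.0 kcal/mol. In the gas phase the barrier is 14.2 kcal/mol for the methyl member and 12.4 kcal/mol for the 3-nitrophenyl member: the 3-nitrophenyl member has the lower one, by 1.8 kcal/mol. In a conductor-like polarizable continuum model of acetonitrile, the methyl member has a barrier of 17.6 kcal/mol and the 3-nitrophenyl member one of 14.6 kcal/mol; the 3-nitrophenyl member's is the lower by 3.0 kcal/mol. With the change of medium the methyl member's barrier moves by +3.4 kcal/mol and the 3-nitrophenyl member's by +2.2 kcal/mol; the 3-nitrophenyl member's barrier less the methyl member's makes a gap of -1.8 kcal/mol before the change and of -3.0 kcal/mol after, a move of 1.2 kcal/mol. For the 562 pairs counted in this class, which 457 reactions make up, a gap moves by 0.4 kcal/mol in the median where a barrier moves by 3.0 kcal/mol (sizes alone), and by 1.0 kcal/mol or less in eight pairs of ten; of the 276 pairs whose gap is called in the gas phase, the order is kept in the conductor-like model of acetonitrile by 221, turned round by 1 and too close to call for 54; this pair is among those counted. As for a further pair of this class, take the gap in the gas phase as the estimate of the gap in the conductor-like model of acetonitrile, usually to within 1.0 kcal/mol; the barriers themselves move at least twice as far: 3.0 kcal/mol in the median against 0.4 kcal/mol; these numbers leave aside how near the continuum model comes to the truth. The gap of this pair moves by 1.2 kcal/mol, which lies beyond the 1.0 kcal/mol of eight in ten; the pair's order holds: the 3-nitrophenyl member has the lower barrier in the gas phase and in the conductor-like model of acetonitrile.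

How often such an estimate holds was counted on some computed cases of the class; for further cases it may hold less often.

Oxidised sulfur needs a larger basis than def2-SVP. With the geometries unchanged, a better level, ωB97M-V/def2-TZVP, gives gas-phase barriers of 23.6 kcal/mol for the methyl member and 23.0 kcal/mol for the 3-nitrophenyl member. By those values the two barriers are too close to rank.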